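Let us start with the bonds. In `COC/[CH:4]=[CH:2]/[CH:7]=[CH2:3].O=C1OC(=O)[CH:8]=[CH:6]1>>COC[C@@H:4]1[CH:2]=[CH:7][CH2:3][C@H:6]2C(=O)OC(=O)[C@@H:8]12` two bonds are made: C3-C6 forms and C4-C8 forms. You can read the remaining changes off the drawing. C3-C7 drops to a single bond, C2-C4 drops to a single bond, C6-C8 drops to a single bond, and C7-C2 rises to a double bond. The diene `[CH2:3]=[CH:7]/[CH:2]=[CH:4]/COC` carries a methoxymethyl group on C4, and its other end, C3, is a plain methylene. The partner `O=C1[CH:6]=[CH:8]C(=O)O1` offers C6 and C8, each next to a carbonyl group of the anhydride. The product is `COC[C@@H]1C=CC[C@H]2C(=O)OC(=O)[C@@H]12`. What does the saddle point look like? The reacting atoms form a ring of six there, and the arrangement is exo.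

Where do the geometries come from? The saddle point and the minima on both sides were optimised at B3LYP-D3(BJ)/def2-SVP in the gas phase, and every other level is a single point on those structures. Two questions are open. What does each of the other levels do to the barrier? And how high is the barrier at each of them?

You need a convention for that: energies are given in electronic energy at B3LYP-D3(BJ)/def2-SVP in the gas phase, unless something else is named, and a barrier is counted from the separated molecules.

Take the shifts one level at a time. Set against B3LYP-D3(BJ)/def2-SVP, M06-2X/6-311+G(d,p)//B3LYP-D3(BJ)/def2-SVP raises the barrier, counted from the separated molecules, by 4.6 kcal/mol, both in electronic energy in the gas phase. Next, set against B3LYP-D3(BJ)/def2-SVP, PBE0-D3(BJ)/def2-TZVP//B3LYP-D3(BJ)/def2-SVP raises the barrier, counted from the separated molecules, by 2.2 kcal/mol, both in electronic energy in the gas phase. Then come two levels that share a functional and differ in basis set. Set against B3LYP-D3(BJ)/def2-SVP, ωB97X-D/6-311+G(d,p)//B3LYP-D3(BJ)/def2-SVP raises the barrier, counted from the separated molecules, by 6.9 kcal/mol, both in electronic energy in the gas phase. Finally, set against B3LYP-D3(BJ)/def2-SVP, ωB97X-D/def2-TZVP//B3LYP-D3(BJ)/def2-SVP raises the barrier, counted from the separated molecules, by 9.1 kcal/mol, both in electronic energy in the gas phase.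

Now the barriers themselves, in the same order of levels. The geometry's own level yields a 3.7 kcal/mol barrier in electronic energy above the separated molecules at B3LYP-D3(BJ)/def2-SVP in the gas phase. After it you have an 8.2 kcal/mol barrier in electronic energy above the separated molecules at M06-2X/6-311+G(d,p)//B3LYP-D3(BJ)/def2-SVP in the gas phase. The third entry is a 5.9 kcal/mol barrier in electronic energy above the separated molecules at PBE0-D3(BJ)/def2-TZVP//B3LYP-D3(BJ)/def2-SVP in the gas phase. The fourth is a 10.5 kcal/mol barrier in electronic energy above the separated molecules at ωB97X-D/6-311+G(d,p)//B3LYP-D3(BJ)/def2-SVP in the gas phase. The series closes with a 12.8 kcal/mol barrier in electronic energy above the separated molecules at ωB97X-D/def2-TZVP//B3LYP-D3(BJ)/def2-SVP in the gas phase.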